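I look at the drawing: `Br[C:5]([CH:1]=[CH2:9])=[CH2:4].CC(C)CC[CH:3]=[O:2]>>CC(C)CC[C@H:3]1[CH2:9][CH:1]=[C:5](Br)[CH2:4][O:2]1`. Bromine sits on C5, an inner carbon of the chain C9, C1, C5, C4. C1, the other inner carbon, carries one hydrogen. C9 and C4 are the two methylene ends. In the other molecule, C3 is the aldehyde carbon, with one hydrogen and a branched alkyl chain of five carbons. O2 is the aldehyde oxygen.

Now I match the ends. Two bonds form: C9-C3 and C4-O2. C1-C5 rises to a double bond. C9-C1 drops to a single bond. C5-C4 drops to a single bond. C3-O2 drops to a single bond. Bromine stays on C5. The product is a ring of six atoms: O2, C3, C9, C1, C5, C4.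

The step drawn here, read from left to right, is a hetero-Diels-Alder reaction of a diene with a heterodienophile.

I fix the geometry next. The saddle point and the minima on both sides were optimised at B3LYP-D3(BJ)/def2-SVP, and every other level is a single point on those structures. At the saddle point the reacting atoms form a ring of six atoms, and its shape is exo.

Three questions stay open. How high is the barrier? What is the energy of the whole step? How far apart do the levels put the barrier?

The level is B3LYP-D3(BJ)/def2-SVP in the gas phase, the energies are given in electronic energy and a barrier is counted from the separated molecules, unless something else is named.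

I start with the barrier on the optimised structures, where the calculation finds a 23.9 kcal/mol barrier at B3LYP-D3(BJ)/def2-SVP in the gas phase, in electronic energy, above the separated molecules. I take the single points one by one. The first of them yields a 28.9 kcal/mol barrier at M06-2X/def2-TZVP//B3LYP-D3(BJ)/def2-SVP in the gas phase, in electronic energy, above the separated molecules. The second yields a 29.7 kcal/mol barrier at ωB97X-D/def2-TZVP//B3LYP-D3(BJ)/def2-SVP in the gas phase, in electronic energy, above the separated molecules.

Now the whole step, in the same sequence. The optimised structures give a reaction energy of -27.7 kcal/mol at B3LYP-D3(BJ)/def2-SVP in the gas phase, in electronic energy, between the separate, relaxed molecules of the two sides. The first single point comes out at a reaction energy of -28.5 kcal/mol at M06-2X/def2-TZVP//B3LYP-D3(BJ)/def2-SVP in the gas phase, in electronic energy, between the separate, relaxed molecules of the two sides. The second comes out at a reaction energy of -27.4 kcal/mol at ωB97X-D/def2-TZVP//B3LYP-D3(BJ)/def2-SVP in the gas phase, in electronic energy, between the separate, relaxed molecules of the two sides.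

That leaves the gaps between the barriers, and I keep the same sequence for them. From B3LYP-D3(BJ)/def2-SVP to M06-2X/def2-TZVP//B3LYP-D3(BJ)/def2-SVP the barrier, counted from the separated molecules, rises by 5.0 kcal/mol; both barriers are in electronic energy in the gas phase. Then the remaining level: from B3LYP-D3(BJ)/def2-SVP to ωB97X-D/def2-TZVP//B3LYP-D3(BJ)/def2-SVP the barrier, counted from the separated molecules, rises by 5.8 kcal/mol; both barriers are in electronic energy in the gas phase.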